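`C[C:8]1=[C:10](N)[O:1][NH:4][CH2:6]1>>[O-:1][NH+:4]=[CH2:6].C[C:8]#[C:10]N` is the first reaction of the pair, and `[CH3:7][CH2:5][CH2:14][C:13]#[N:9]>>[CH2:7]=[CH2:5].[NH:9]=[C:13]=[CH2:14]` is the second reaction. Which barrier is the higher, that of a five-membered ring falling apart into a nitrone and an amino-substituted alkyne, or that of a cyano-bearing carbon chain splitting into ethene and a ketenimine, and how much of the gap between them is left once electronic energy has given way to free energy?

The first reaction starts from `C[C:8]1=[C:10](N)[O:1][NH:4][CH2:6]1`, a neutral five-membered ring. Walking round it gives O1, N4, C6, C8, C10 and back to O1. Three of the ring atoms are carbon, one is nitrogen and one is oxygen, and the oxygen and the nitrogen stand side by side. N4 carries one hydrogen, and C6 is a methylene group with two hydrogens. C8 and C10 are joined by the one double bond of the ring. C8 bears a methyl group and C10 bears an amino group, so neither end of that double bond carries a hydrogen. C10 is therefore bonded to three atoms other than hydrogen: C8, O1 and the amino nitrogen. Two ring bonds break in the step, C6-C8 and C10-O1, and no new bond forms between any two atoms. The ring is thereby cut in two places, and two fragments come away: one with three ring atoms, one with two. The three-atom fragment is `[O-:1][NH+:4]=[CH2:6]`, a nitrone that keeps the chain O1, N4, C6. C6-N4 rises to a double bond. N4 keeps its hydrogen and now bears a positive formal charge, O1 a negative one, and the fragment stays neutral overall. The two-atom fragment is `C[C:8]#[C:10]N`, in which the methyl group still stands on C8 and the amino group still stands on C10. C10-C8 rises to a triple bond. What stands at the end that was absent at the start is a carbon-nitrogen double bond, a carbon-carbon triple bond and a pair of opposite formal charges, while the ring is gone. Every hydrogen stays on the atom that carried it in the ring compound. At the computed saddle point the reacting atoms form a ring of five atoms, and these are the five ring atoms of the drawing.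

The second reaction starts from `[CH3:7][CH2:5][CH2:14][C:13]#[N:9]`, an open chain of four carbon atoms and one nitrogen, with a cyano group at one end. Read from the methyl end, the atoms run C7, C5, C14, C13, N9. C7 is the methyl carbon, and H7 is one of its three hydrogens. C5 and C14 are methylene groups, and C13 and N9 make up the cyano group, joined by a triple bond. Two bonds break, C7-H7 and C5-C14, and one new bond forms, N9-H7. H7 thus passes from C7 at one end of the chain to N9 at the other. C5-C14 breaks between the two methylene groups, and two fragments come away. The two-carbon fragment is `[CH2:7]=[CH2:5]`, ethene, in which C7-C5 rises to a double bond. The other fragment is `[NH:9]=[C:13]=[CH2:14]`, a ketenimine. C14-C13 rises to a double bond, and C13-N9 drops to a double bond. C13 then stands between two double bonds, and N9 carries the former H7. New at the close of the reaction are a nitrogen-hydrogen bond, a carbon-carbon double bond in ethene and a run of two double bonds in the ketenimine, while the triple bond is gone. No formal charge appears on either side. Here the computed saddle point holds the reacting atoms in a ring of six atoms: H7, C7, C5, C14, C13 and N9.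

Read across, the two drawings part in several ways. The first molecule is a ring with seven heavy atoms, three of them oxygen or nitrogen; the second is an open chain with five heavy atoms, one of them nitrogen. The multiple bond at the start is a carbon-carbon double bond in the first reaction, which becomes a triple bond, and a carbon-nitrogen triple bond in the second reaction, which becomes a double bond. Opposite formal charges appear in the first reaction alone. The drawings also share one feature: a carbon-carbon single bond breaks in each. Laid side by side, one or more of the bonds that form or break in the second reaction end at a hydrogen atom, in the first reaction none does; both start from one molecule and end as more than one; the two are paired because their electronic barriers lie within 5.0 kcal/mol, their heavy atoms within three, they share no molecule and are not of one class.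

Each barrier is counted from the minimum at the reactant end of the path; all stand at ωB97M-V/def2-TZVP on geometries from B3LYP-D3(BJ)/def2-SVP in the gas phase. Zero-point and thermal terms come from a frequency calculation at B3LYP-D3(BJ)/def2-SVP, at 298.15 K. The first reaction's barrier in kcal/mol: electronic energy 70.7; with zero-point energy 67.8; enthalpy 68.4; free energy (harmonic, 1 atm) 67.2; free energy (low modes after Grimme, 1 M) 67.2. For the second reaction, in kcal/mol: 72.7 in electronic energy, 67.4 with zero-point energy, 67.2 as an enthalpy, 67.9 as a free energy (harmonic, 1 atm), 67.8 as a free energy (low modes after Grimme, 1 M). From 1 atm to 1 M neither free-energy barrier moves: in each reaction one species becomes one saddle point. What is left of the last step once the standard state is set aside, about +0.1 in the first reaction and about -0.1 kcal/mol in the second, is the low modes' treatment after Grimme.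

The second reaction's barrier is the higher by 2.0 kcal/mol in electronic energy; in free energy (low modes after Grimme, 1 M) no more than 1.0 kcal/mol lies between the two. Step by step, the first reaction's barrier less the second's changes by +2.4 with zero-point energy, by +0.8 on the way to enthalpy, by -1.9 on the way to free energy and by +0.1 kcal/mol in the last step: together +1.4 kcal/mol, from -2.0 kcal/mol in electronic energy to -0.6 kcal/mol in free energy (low modes after Grimme, 1 M); a plus raises the first reaction's barrier against the second's. No other step moves the gap as far as zero-point energy does; in 81 of every 100 pairs of this kind (a hydrogen at the changing bonds in one reaction alone; both from one molecule to more than one) drawn as this one is, computed alike, in which one step leads at all, the same step leads; zero-point energy and the step to free energy pull against each other. Adding zero-point energy moves the second reaction's barrier by -5.3 and the first reaction's by -2.9 kcal/mol: the second reaction's step is the lower by 2.4 kcal/mol.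

The bond C7-H7, which breaks in the second reaction, sits in the terminal methyl group, at the end of the chain opposite the cyano group. For the ring compound and the cyano chain, the first reaction has eight modes above 2,500 cm-1 in the reactant and eight at the saddle point; the second has seven and six; in both the first count equals the number of bonds to hydrogen atoms; the second reaction has one such mode fewer at its saddle point and one bond to hydrogen that breaks, C7-H7; the first reaction has none fewer and none that breaks. Across the ring and the chain, of the two zero-point steps the modes above 2,500 cm-1 give +0.4 in the first reaction and -3.5 kcal/mol in the second, 3.9 kcal/mol apart, the lower in the second reaction; all other modes together give -3.3 in the first and -1.8 kcal/mol in the second. With the ring and the chain as one pair, as in 82 of 100 pairs of this kind, the reaction with a hydrogen among the atoms whose bonds form or break has the lower zero-point step; this share is counted over all pairs of the kind, and asks only which zero-point step is the lower. The modes above 2,500 cm-1 are the stretches of the bonds to hydrogen; in the second reaction the hydrogen whose bond breaks has no such stretch at the saddle point, and that stretch's zero-point energy comes off the barrier; all other modes together take back 1.5 kcal/mol of the 3.9 kcal/mol that the modes above 2,500 cm-1 put between the two zero-point steps.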